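How does the step `CO[C:6]1=[C:9](Cl)[CH2:4][O:3][C:7](=O)[CH2:8]1>>CO[C:6]([C:9](Cl)=[CH2:4])=[CH2:8].O=[C:7]=[O:3]` run along its path, from the reactant end to the product end?

Two bonds have to break, C8-C7 and C4-O3. No bond joins two atoms that were unbonded in the reactant; what is made comes from bonds that are already there. C8-C6 rises to a double bond, C9-C4 rises to a double bond, O3-C7 rises to a double bond, and C6-C9 drops to a single bond.

The reactant `CO[C:6]1=[C:9](Cl)[CH2:4][O:3][C:7](=O)[CH2:8]1` is drawn as a six-membered ring with one oxygen in it. Going round from its carbon-carbon double bond, C6 carries the methoxy group and C9 the chlorine atom; C4 is a methylene group bound to the ring oxygen O3; C7 is the carbonyl carbon; C8 is a second methylene group, and it links C7 back to C6.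

Cut the ring at C8-C7 and at C4-O3 and it comes apart into two parts. One part holds C7, O3 and the carbonyl oxygen, and it leaves as `O=C=O`. The other holds C4, C9, C6 and C8 with the chlorine atom and the methoxy group, and it is the diene `[CH2:4]=[C:9](Cl)[C:6](=[CH2:8])OC`, with C4 and C8 as its two methylene ends. The step drawn here, read from left to right, is a retro-hetero-Diels-Alder loss of carbon dioxide from a 3,6-dihydro-2-pyranone to a diene.

Three things are open. Where on the path does the transition state lie? How high is it? Do C8-C7 and C4-O3 break together, or one after the other?

The numbers below need two conventions. Energies are given in electronic energy at B3LYP-D3(BJ)/def2-SVP in the gas phase, unless something else is named, and a barrier is counted from the minimum at the reactant end of the path. Further, bond orders are Wiberg bond orders in the IAO basis.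

On the climb, the place to look at is the ring at its two breaking bonds, C4-O3 on the side of the ring oxygen and C8-C7 on the side of the carbonyl carbon. A point on the way up shows where the two stand. 25% into the stretch of the path in which the bonds change, the electronic energy at B3LYP-D3(BJ)/def2-SVP in the gas phase stands at 25.5 kcal/mol above the minimum at the reactant end of the path; C8-C7 is 1.57 Å long (bond order 0.88), C4-O3 is 1.88 Å long (0.61).

The next place to look at is the top of the climb. The transition state comes at 47% of the stretch of the path in which the bonds change, and judged by how far the bond changes have come, the transition state is central. For the height of this saddle point the calculation gives a 31.3 kcal/mol barrier in electronic energy above the minimum at the reactant end of the path at B3LYP-D3(BJ)/def2-SVP in the gas phase. Beside it stands a 35.6 kcal/mol barrier in electronic energy above the minimum at the reactant end of the path at ωB97M-V/def2-TZVP//B3LYP-D3(BJ)/def2-SVP in the gas phase.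

That leaves the sequence of the two breaks. Both bonds belong to the same ring, and O3-C7 lies between them. Along the path the bonds change in one stage. As for the two bonds themselves, along the path C8-C7 lags behind C4-O3. In figures, C4-O3 reaches half of its change at 34% of the stretch of the path in which the bonds change, and C8-C7 reaches half of its change at 65% of that stretch.

Past the saddle point, the same two bonds remain the ones to watch, out to the edge of the stretch in which they change. 99% into the stretch of the path in which the bonds change, the electronic energy at B3LYP-D3(BJ)/def2-SVP in the gas phase stands at 10.3 kcal/mol above the minimum at the reactant end of the path; C8-C7 is 2.36 Å long (bond order 0.10), C4-O3 is 2.61 Å long (0.01). At 99% of that stretch the path is not yet at its end: the energy there lies 14.9 kcal/mol above the minimum at the product end of the path. The step has a reaction energy of -4.6 kcal/mol in electronic energy between the minima at the two ends of the path at B3LYP-D3(BJ)/def2-SVP in the gas phase.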